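What happens to the bonds when this beta-lactone comes apart, and how high is the barrier?

Start with the drawing, `O=[C:2]1[CH2:8][C@H:6](c2ncco2)[O:3]1>>O=[C:2]=[O:3].c1coc([CH:6]=[CH2:8])n1`, and read off the groups that sit on the reacting atoms. The step drawn here, read from left to right, is a loss of carbon dioxide from a beta-lactone ([2+2] cycloreversion to an alkene).

The reactant is a ring of four atoms, joined C2 to C8, C8 to C6, C6 to O3 and O3 back to C2. C2 is the carbonyl carbon: besides its ring bonds to C8 and O3, it carries an oxygen outside the ring through a double bond. That oxygen has no label in the drawing, and its bond to C2 stays double on both sides of the arrow. C8 is a methylene group with two hydrogens, and it stands between the carbonyl carbon and C6. C6 is a stereocentre that bears one hydrogen and an oxazole ring. O3 is the ring oxygen, with single bonds to C2 and C6.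

The oxazole is a ring of five atoms with one nitrogen and one oxygen in it, and it is attached to C6 through the carbon that lies between those two atoms. Its own atoms carry no labels, and the drawing leaves that ring as it is.

Now the changes. Two bonds of the four-membered ring break, and they lie on opposite sides of it: C8-C2 and C6-O3. The two remaining ring bonds each rise to a double bond: C8-C6 and O3-C2. Two molecules result. One is carbon dioxide, in which C2 bears two double bonds, one to O3 and one to the oxygen it already carried. The other is an alkene, in which C6 bears its hydrogen and the oxazole ring, and C8 is a methylene end.

Counted from the reactant at its lowest located minimum; in this class one molecule passes through the saddle point; all at B3LYP-D3(BJ)/def2-SVP, geometries and harmonic frequencies too, as an ideal gas at 298.15 K and 1 atm. The Gibbs free energy of activation is the electronic barrier plus the changes in zero-point energy and thermal enthalpy, plus the entropy term, which is minus the temperature times the change in entropy. A correction of -2.8 kcal/mol leads from 32.4 kcal/mol in electronic energy to 29.6 kcal/mol in free energy. By itself the entropy term is -0.6 kcal/mol: on one molecule's way to the saddle point, translation and nearly all rotation stay as they were. 170 reactions counted for the class: a median correction of -2.9 kcal/mol, four in five between -3.4 kcal/mol and -2.3 kcal/mol; here it lies inside that range. Taking 2.9 kcal/mol off the electronic barrier of each of these reactions gave the one in free energy to within 0.6 kcal/mol in at least four cases in five: the margin to keep. Here: 29.5 kcal/mol with the median correction, 29.6 kcal/mol by the calculation: 0.1 kcal/mol apart, inside the margin. On the same geometries the more reliable ωB97M-V/def2-TZVP gives this step an electronic barrier of 41.4 kcal/mol.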